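The question is which bonds change between the labelled atoms of `[CH:6]#[N+:4][NH-:8].c1cncc([C:2]#[CH:1])c1>>c1cncc(-[c:2]2[nH:8][n:4][cH:6][cH:1]2)c1`, and what the calculation gives for the barrier of that step.

In `[CH:6]#[N+:4][NH-:8]` the chain runs C6, N4, N8, and hydrogen is the sole substituent on its ends: C6 bears one hydrogen and is triply bonded to N4, and N8 bears one hydrogen and is singly bonded to N4. N4 carries the formal plus charge, N8 the formal minus charge. In `[CH:1]#[C:2]c1cccnc1` C1 is the terminal alkyne carbon with one hydrogen. Its triple-bond partner C2 bears a pyridine ring, attached at a ring carbon that is separated from the ring nitrogen by one further ring carbon. As drawn, from left to right, this step is a 1,3-dipolar cycloaddition of a nitrile imine to an alkyne.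

Two bonds form. C6-C1 forms between the two carbons that each bear one hydrogen. N8-C2 forms between the nitrogen with the formal minus charge and the alkyne carbon that bears the pyridine ring. No bond of the pyridine ring appears among those that change, and no hydrogen changes its place. The reacting atoms form a ring of five atoms at the saddle point.

The product `c1cncc(-[c:2]2[cH:1][cH:6][n:4][nH:8]2)c1` holds a new five-membered ring made of C2, N8, N4, C6 and C1, and it carries no formal charge. C6-N4 and C1-C2, triple bonds as drawn in the reactants, are ring bonds there. In that ring C2 bears the pyridine ring, N8 bears its hydrogen, N4 bears none, and C6 and C1 bear one hydrogen each.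

Both barriers are electronic energies in the gas phase, counted from the separated molecules, on geometries from B3LYP-D3(BJ)/def2-SVP. At B3LYP-D3(BJ)/def2-SVP this step's barrier is 4.9 kcal/mol, at B3LYP-D3(BJ)/def2-TZVP 7.3 kcal/mol: a move by +2.4 kcal/mol. The 103 steps of its class computed alike show +2.5 kcal/mol in the median for that change, eight of ten between +2.0 kcal/mol and +3.6 kcal/mol: this step lies inside that span. In eight of ten or more of these steps the class's median, added to the barrier at B3LYP-D3(BJ)/def2-SVP, gave the barrier at B3LYP-D3(BJ)/def2-TZVP to within 1.1 kcal/mol: on a next step of the class computed alike allow for that much. For this step too the sum came within the allowance: 7.4 kcal/mol, 0.1 kcal/mol from its barrier at B3LYP-D3(BJ)/def2-TZVP; taken as it is, the barrier at B3LYP-D3(BJ)/def2-SVP misses that at B3LYP-D3(BJ)/def2-TZVP by 2.4 kcal/mol; this step is itself among the 103 steps counted.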